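Before any energy, what has to be known is what sits where. The step as drawn is `CC[S@:7](=O)[O:3][CH2:2][C:1]#[C:5]CC#N>>CC[S:7](=O)(=[O:3])[C:5](CC#N)=[C:1]=[CH2:2]`. On the left, S7 carries an ethyl group and a doubly bonded oxygen, and its third neighbour is O3. O3 is joined to the methylene carbon C2, C2 is joined to C1, and C1 is tied by a triple bond to C5. C5 carries a cyanomethyl group, whose bonds are drawn alike on both sides. On the right, S7 holds C5, two doubly bonded oxygens and the ethyl group, and C5, C1 and C2 form a chain joined by two double bonds. Reading the two sides against each other, C5-S7 forms and C2-O3 breaks. C1-C2 rises to a double bond, and O3-S7 rises to a double bond. C5-C1 is drawn triple on the left and double on the right. At the transition state the reacting atoms form a ring of five atoms.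

The step drawn here, read from left to right, is a [2,3] rearrangement of a propargyl sulfinate to an allenyl sulfone.

That settles what changes and leaves the open matters. How high is the barrier? Which barrier is meant, given that one saddle point can be quoted as several numbers, all correct? How much of that number belongs to the method, and how much to the medium? And where does the step end?

A figure needs its terms stated: unless something else is named, barriers are counted from the reactant at its lowest located minimum and given in electronic energy, in the gas phase, at ωB97M-V/def2-TZVP//B3LYP-D3(BJ)/def2-SVP. For this saddle point the calculation arrives at a 25.1 kcal/mol barrier at ωB97M-V/def2-TZVP//B3LYP-D3(BJ)/def2-SVP in the gas phase, in electronic energy, above the reactant at its lowest located minimum.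

Does that figure stay put under a change of method? The test is to hold the geometries and swap the energy evaluation. Keeping the structures of the saddle point and of the minima on both sides as B3LYP-D3(BJ)/def2-SVP gave them, the barrier in electronic energy above the reactant at its lowest located minimum in the gas phase is 30.4 kcal/mol at B3LYP-D3(BJ)/def2-SVP, 30.4 kcal/mol at ωB97X-D/6-311+G(d,p), 31.5 kcal/mol at ωB97X-D/def2-SVP, 25.4 kcal/mol at ωB97X-D/def2-TZVP and 25.1 kcal/mol at ωB97M-V/def2-TZVP.

Each figure now has to be held against the level that produced the geometries. Set against B3LYP-D3(BJ)/def2-SVP, ωB97X-D/6-311+G(d,p)//B3LYP-D3(BJ)/def2-SVP moves the barrier, counted from the reactant at its lowest located minimum, by 0.0 kcal/mol: the two values count as about the same; both barriers are in electronic energy in the gas phase. Next, set against B3LYP-D3(BJ)/def2-SVP, ωB97X-D/def2-SVP//B3LYP-D3(BJ)/def2-SVP raises the barrier, counted from the reactant at its lowest located minimum, by 1.1 kcal/mol; both barriers are in electronic energy in the gas phase. And for the third of these comparisons, set against B3LYP-D3(BJ)/def2-SVP, ωB97X-D/def2-TZVP//B3LYP-D3(BJ)/def2-SVP lowers the barrier, counted from the reactant at its lowest located minimum, by 5.0 kcal/mol; both barriers are in electronic energy in the gas phase.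

Does the surrounding medium touch the barrier? At B3LYP-D3(BJ)/def2-SVP, in electronic energy, a conductor-like polarizable continuum model of acetonitrile in place of the gas phase moves the barrier, counted from the reactant at its lowest located minimum, by 0.8 kcal/mol: the two values count as about the same, and at B3LYP-D3(BJ)/def2-SVP, in electronic energy, the SMD (solvation model based on density) continuum model of acetonitrile in place of the gas phase lowers the barrier, counted from the reactant at its lowest located minimum, by 1.5 kcal/mol. The other solvent gets the same test. At B3LYP-D3(BJ)/def2-SVP, in electronic energy, a conductor-like polarizable continuum model of toluene in place of the gas phase moves the barrier, counted from the reactant at its lowest located minimum, by 0.5 kcal/mol: the two values count as about the same, and at B3LYP-D3(BJ)/def2-SVP, in electronic energy, the SMD (solvation model based on density) continuum model of toluene in place of the gas phase moves the barrier, counted from the reactant at its lowest located minimum, by 0.4 kcal/mol: the two values count as about the same.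

One question remains: where does the step lead? The step shows a reaction energy of -3.7 kcal/mol at B3LYP-D3(BJ)/def2-SVP in the gas phase, in electronic energy, between the minima at the two ends of the path. It has a reaction energy of -15.8 kcal/mol at ωB97M-V/def2-TZVP//B3LYP-D3(BJ)/def2-SVP in the gas phase, in electronic energy, between the minima at the two ends of the path.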